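`CCC[CH2:2][S:5][S@:9](C(C)(C)C)=[O:7]`

A propyl group sits on the methylene carbon C2, and a tert-butyl group sits on the sulfinyl sulfur S9, in the step `CCC[CH2:2][S:5][S@:9](C(C)(C)C)=[O:7]>>CCC[CH:2]=[S:5].CC(C)(C)[S:9][OH:7]`. As drawn, from left to right, this step is a syn elimination of a thiosulfinate over five centres, giving a thiocarbonyl compound and a sulfenic acid. The left side is one molecule, `CCC[CH2:2][S:5][S@@:9](=[O:7])C(C)(C)C`, an open chain in which S5-S9 joins S5, the sulfur on the butyl chain, to the sulfinyl sulfur S9. S9 is a stereocentre as drawn, and O7 is double-bonded to it. H2 is one of the two hydrogens on C2. The right side is two molecules. `CCC[CH:2]=[S:5]` is the thiocarbonyl compound, a four-carbon chain that ends in C2 and S5, with one hydrogen on C2. `CC(C)(C)[S:9][OH:7]` is the sulfenic acid, in which the former H2 stands on O7 and S9 is no stereocentre. No atom carries a formal charge on either side. The new bond on the product side is H2-O7. The bonds that are gone are C2-H2 and S5-S9. C2-S5 rises to a double bond, and S9-O7 drops to a single bond. S5-S9 is the one bond between the part that becomes the thiocarbonyl compound and the part that becomes the sulfenic acid. H2 is the one atom that changes from the first part to the second. Energies, geometries and harmonic frequencies alike come from B3LYP-D3(BJ)/def2-SVP, gas phase; for both reaction energies the reactant side's energy is taken off the product side's: a difference between the separate, relaxed molecules of the two sides; in this class one molecule becomes two; each species counts as an ideal gas at 1 atm, 298.15 K. In electronic energy the reaction energy is 18.3 kcal/mol, in free energy 4.0 kcal/mol: this step's correction comes to -14.3 kcal/mol. The entropy term alone comes to -12.4 kcal/mol: two molecules move and turn freely where one did, and what was vibration is now free motion; the rest of the correction, -1.9 kcal/mol, is zero-point energy and thermal enthalpy. Class aside, over 8,144 computed steps in which one molecule becomes two, none larger than 24 non-hydrogen atoms, the median of the corrections is -15.1 kcal/mol and four in five fall between -17.1 kcal/mol and -13.3 kcal/mol; without a class to go by, the estimate is the electronic reaction energy less 15.1 kcal/mol, give or take 2.0 kcal/mol. The margin is too narrow for some kinds of splitting, though, which take off about 18 kcal/mol. In this class by itself 83 steps are counted: a median correction of -14.2 kcal/mol, with four in five from -15.4 kcal/mol to -13.5 kcal/mol; the step told here stands inside that range. The finer rule puts the reaction energy in free energy of a further step of the class at its electronic reaction energy less 14.2 kcal/mol, margin 1.2 kcal/mol, as far as that range reaches from the median; the two margins come from how far the corrections scatter; the error of the level itself is in neither. The coarser rule, worked on this step, gives 3.2 kcal/mol where the calculation has 4.0 kcal/mol: 0.8 kcal/mol apart, inside the coarser rule's margin of 2.0 kcal/mol. With the class's median instead, 18.3 kcal/mol less 14.2 kcal/mol makes 4.1 kcal/mol, 0.1 kcal/mol away from the computed 4.0 kcal/mol, inside the class's margin of 1.2 kcal/mol; the nearer estimate is the class's.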